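The forecaster's first thought on seeing `[H]/N=[CH:4]/[O:5]/[C:8](=[CH:2]/C)NO` and `[H]/N=[CH:4]/[CH:2](C)[C:8](=[O:5])NO` side by side would be of a carbon handed across: C4 leaves O5 and lands on C2. Let us draw that on the board before we look at anything computed. In the reactant C4 is the imine carbon and is bonded to O5. O5 is attached to C8, and C8 carries the hydroxylamino group and a double bond to C2, which bears the methyl group. In the product the C2-C4 bond is new, the C4-O5 bond is lost, the C2-C8 double bond has become a single bond, and O5 is the carbonyl oxygen on C8. The atoms C4, O5, C8 and C2 close a ring of four at the transition state.

The forecaster reasoned that the hydroxylamino group should push electron density toward C2 and help the new bond along. It thought that O5 would let go willingly because it wins a carbonyl bond to C8 in return. Against this, the forecaster argued that a compact ring in a neutral closed-shell molecule should give poor orbital overlap, so a costly climb was expected. The forecaster pictured the carbon-oxygen bond as largely broken while the carbon-carbon bond would be only partly made. It reasoned that both changes should go on within the same small ring, so the saddle point was expected to be central.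

Now we turn to the optimised saddle point, and we start with geometry. The carbon-carbon contact comes out with C2-C4 measuring 2.04 Å at the transition state, on its way to C2-C4 measuring 1.51 Å at the product end of the path. The blind forecast of 2.10 Å for C2-C4 at the transition state came out 0.06 Å too long, which counts as a hit. Next we ask about the bond to oxygen, which starts with C4-O5 measuring 1.36 Å at the reactant end of the path and reaches C4-O5 measuring 1.70 Å at the transition state. On this second distance, the forecast of 1.90 Å for C4-O5 came out 0.20 Å too long.

Lengths tell us where the atoms are; for how much bonding is left we need another quantity, and here by bond order is meant the Wiberg bond order in the IAO basis, by charge the IAO charge. In the calculation we find a C2-C4 bond order of 0.46 at the transition state and a C4-O5 bond order of 0.55. The other two ring bonds show a C8-O5 bond order of 1.31 and a C2-C8 bond order of 1.19. Counted as progress, on average the two forming and breaking bonds stand at 47% of their change in bond order. As to where the saddle point lies along the path, the blind forecast that the transition state would be central holds: the saddle point is central.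

What remains on the board is the energy axis. A word on conventions: what follows is electronic energy at B3LYP-D3(BJ)/def2-SVP in the gas phase wherever nothing else is named, with each barrier counted from the minimum at the reactant end of the path. Between the two ends we have a reaction energy in electronic energy between the minima at the two ends of the path at B3LYP-D3(BJ)/def2-SVP in the gas phase that comes to -23.3 kcal/mol. For the climb, the two single-point checks come in turn, with a barrier of 49.4 kcal/mol in electronic energy above the minimum at the reactant end of the path at M06-2X/def2-TZVP//B3LYP-D3(BJ)/def2-SVP in the gas phase. Beside it stands a barrier of 47.4 kcal/mol in electronic energy above the minimum at the reactant end of the path at ωB97M-V/def2-TZVP//B3LYP-D3(BJ)/def2-SVP in the gas phase. On the optimised geometries themselves the four-membered ring costs a barrier of 45.8 kcal/mol in electronic energy above the minimum at the reactant end of the path at B3LYP-D3(BJ)/def2-SVP in the gas phase. The blind forecast of 38.0 kcal/mol for the barrier in electronic energy above the minimum at the reactant end of the path at B3LYP-D3(BJ)/def2-SVP in the gas phase came out 7.8 kcal/mol too low.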